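What is there at the reactant end of the path, where every bond still stands as drawn? The starting molecule is `C[c:2]1[c:9](O)[c:4](C)[nH][c:8]1O`, a ring of five atoms: one nitrogen bearing a hydrogen, and four carbons. C2 and C4 each carry a methyl group, C8 and C9 each carry a hydroxyl group. Going round the ring, the nitrogen is joined to C4, C4 to C9, C9 to C2, C2 to C8, and C8 back to the nitrogen. C8 and C4 are the two neighbours of the nitrogen, and there is no bond between them.

The product is `C[C:2]1=[C:9](O)[C:4]2(C)N[C:8]12O`. What has to be different there? C8-C4 forms as a new bond across the ring. C8, C4 and the nitrogen are then joined pairwise, so a ring of three atoms closes; C2, C9, C4 and C8 make a ring of four carbons that shares the new bond with it. In the drawing of the product the one remaining double bond lies between C2 and C9, and both C4 and C8 have four single bonds.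

A sceptic wants three things known. How high is the top of the path? Where on the path does that top lie, judged by the new bond? And does the change run through in one go, or does the path rest somewhere on the way?

None of this can be weighed until the terms are fixed. On energies: unless something else is named, an energy here is an electronic energy at B3LYP-D3(BJ)/def2-SVP in the gas phase, and a barrier is counted from the minimum at the reactant end of the path. On the measure of bonding: by bond order is meant the Wiberg bond order in the IAO basis.

Now the walk can begin, with the eye on the distance between the two carbons next to nitrogen. The calculation finds that 4% into the stretch of the path in which the bonds change, the electronic energy at B3LYP-D3(BJ)/def2-SVP in the gas phase stands at 82.5 kcal/mol above the minimum at the reactant end of the path; C8-C4 is 2.08 Å long (bond order 0.17).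

What is to be watched next is the same pair of atoms, together with the energy, and the place where the energy stops going up. According to the calculation, the transition state lies at 33% of the stretch of the path in which the bonds change. Measured against the whole course of the bond changes, judged by how far the bond changes have come, the transition state is early.

How much of the new bond exists beyond that top? The calculation places a mark for this: C8-C4 is half changed at 43% of the stretch of the path in which the bonds change. A point close to that mark shows the two carbons again: 49% into the stretch of the path in which the bonds change, the electronic energy at B3LYP-D3(BJ)/def2-SVP in the gas phase stands at 84.1 kcal/mol above the minimum at the reactant end of the path; C8-C4 is 1.81 Å long (bond order 0.55).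

Is there a resting place anywhere between the two ends? The calculation says that the path has a single stage.

There remains the height itself. For the top of the path the calculation gives an 85.1 kcal/mol barrier in electronic energy above the minimum at the reactant end of the path at B3LYP-D3(BJ)/def2-SVP in the gas phase. Does a second method, applied to the same geometries, give another height? It gives an 81.9 kcal/mol barrier in electronic energy above the minimum at the reactant end of the path at ωB97M-V/def2-TZVP//B3LYP-D3(BJ)/def2-SVP in the gas phase.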